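The addition `[N-:3]=[N+:8]=[O:4].COC(=O)O[C:7]1=[CH:6]CCCC1>>COC(=O)O[C@@:7]12CCCC[C@@H:6]1[N:3]=[N:8][O:4]2` joins the three-atom partner `[N-:3]=[N+:8]=[O:4]`, with ends N3 and O4 and centre N8, to the ring double bond of a cyclohexene. C7 of that double bond carries a methoxycarbonyloxy group, attached through an oxygen atom, and C6 carries a hydrogen atom. The second reaction, `[N-:3]=[N+:8]=[O:4].CC(=O)OC[C:7]1=[CH:6]CCCC1>>CC(=O)OC[C@@:7]12CCCC[C@@H:6]1[N:3]=[N:8][O:4]2`, uses the same partner and the same ring, and its C7 carries an acetoxymethyl group, attached through a methylene carbon. The group that varies stands directly on an atom that gains a bond: O4-C7 forms there, and N3-C6 forms at the neighbouring carbon. Both products are fused bicycles in which N3, N8, O4, C7 and C6 make up a five-membered ring.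

From these structures, the forecaster reasoned that the dipole would be electron poor and that the barrier would hang on how high the occupied pi orbital of the alkene sat. The acetoxymethyl group should behave much like an alkyl group and should barely lift that orbital. The forecaster argued that the oxygen on C7 would still push electron density onto C6 despite its conjugation into the carbonyl. It reasoned that this would make the alkene a better match for the dipole. The forecaster expected the methoxycarbonyloxy member to have the lower barrier, with the carbonyl conjugation keeping the gap moderate.

Unless something else is named, an energy here is an electronic energy at ωB97M-V/def2-TZVP on geometries from B3LYP-D3(BJ)/def2-SVP in the gas phase and a barrier is counted from the separated molecules. As to the direction of the effect, the blind forecast that the methoxycarbonyloxy member would have the lower barrier does not hold: the barrier in electronic energy above the separated molecules at ωB97M-V/def2-TZVP//B3LYP-D3(BJ)/def2-SVP in the gas phase for the acetoxymethyl member, 29.1 kcal/mol, is lower than that for the methoxycarbonyloxy member, 31.1 kcal/mol. The blind forecast of 2.5 kcal/mol for the gap by which the methoxycarbonyloxy member would lie below the other, both barriers taken in electronic energy above the separated molecules at ωB97M-V/def2-TZVP//B3LYP-D3(BJ)/def2-SVP in the gas phase, came out 4.5 kcal/mol too large. In the calculation, the barrier in electronic energy above the separated molecules at ωB97M-V/def2-TZVP//B3LYP-D3(BJ)/def2-SVP in the gas phase of the methoxycarbonyloxy member lies 2.0 kcal/mol above that of the acetoxymethyl member.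

The two transition states can now be taken atom by atom. Charges are IAO charges and bond orders are Wiberg bond orders in the IAO basis, at B3LYP-D3(BJ)/def2-SVP. The varied group sits on C7, the carbon that receives O4. At that carbon, the charge on C7 at the transition state of the methoxycarbonyloxy member, 0.24 e, is more positive than that at the transition state of the acetoxymethyl member, 0.07 e. At C6, the carbon that receives N3, the charge on C6 at the transition state of the acetoxymethyl member, -0.12 e, is more positive than that at the transition state of the methoxycarbonyloxy member, -0.15 e. For the progress of the forming bonds and the two ends of the partner, the two members are about the same in the mean share of their change in bond order that the two forming bonds have made, the charge on O4 and the charge on N3, all at the transition state. On how evenly the two forming bonds develop, the synchronicity at the transition state of the acetoxymethyl member, 0.83, is larger than that at the transition state of the methoxycarbonyloxy member, 0.76. Within the methoxycarbonyloxy member, at the transition state of the methoxycarbonyloxy member, N3-C6 is further along than O4-C7.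

The step closes on the fused products `COC(=O)O[C@@]12CCCC[C@@H]1N=NO2` and `CC(=O)OC[C@@]12CCCC[C@@H]1N=NO2`. For these two, the reaction energy in electronic energy between the separate, relaxed molecules of the two sides at ωB97M-V/def2-TZVP//B3LYP-D3(BJ)/def2-SVP in the gas phase for the methoxycarbonyloxy member, -16.7 kcal/mol, is lower than that for the acetoxymethyl member, -12.3 kcal/mol. The two barriers can also be taken directly with the method of the geometries: the barrier in electronic energy above the separated molecules at B3LYP-D3(BJ)/def2-SVP in the gas phase for the acetoxymethyl member, 23.3 kcal/mol, is lower than that for the methoxycarbonyloxy member, 24.9 kcal/mol.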